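Start with what sits on the atoms. The carbonyl oxide is `C/[CH:9]=[O+:6]/[O-:1]`: C9 carries a methyl group and one hydrogen and is double-bonded to O6, O6 bears the formal plus charge, and the terminal O1 bears the formal minus charge. The alkene is `CO/[CH:2]=[CH:3]/[N+](=O)[O-]`: C2 carries a methoxy group, C3 carries a nitro group, and each keeps one hydrogen. One of the four reactions, drawn whole, is `C/[CH:9]=[O+:6]/[O-:1].CO/[CH:2]=[CH:3]/[N+](=O)[O-]>>CO[C@@H:2]1[C@@H:9](C)[O:6][O:1][C@H:3]1[N+](=O)[O-]`.

The fork is which end of the carbonyl oxide goes to which alkene carbon. In one pair of paths C9-C2 forms and O1-C3 forms. The nitro-bearing carbon is then bonded to oxygen, giving `CO[C@H:2]1[C@H:3]([N+](=O)[O-])[O:1][O:6][C@@H:9]1C` on the endo nitro-bearing carbon at oxygen path and `CO[C@@H:2]1[C@H:9](C)[O:6][O:1][C@H:3]1[N+](=O)[O-]` on the exo nitro-bearing carbon at oxygen path. In the other pair C9-C3 forms and O1-C2 forms. The nitro-bearing carbon is then bonded to C9, giving `CO[C@@H:2]1[O:1][O:6][C@H:9](C)[C@H:3]1[N+](=O)[O-]` on the exo nitro-bearing carbon at carbon path and `CO[C@@H:2]1[O:1][O:6][C@@H:9](C)[C@H:3]1[N+](=O)[O-]` on the endo nitro-bearing carbon at carbon path. On all four, C9-O6 drops to a single bond and C2-C3 drops to a single bond. The two products of a pair differ only in the configuration at C9.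

The forecaster reasoned that the methoxy group would donate into the double bond and that the nitro group would withdraw from it. It reasoned that C2 should be able to carry positive charge and that C3 should become anionic. The forecaster thought that O1 should act as the nucleophilic end and that C9 should act as the electrophilic end. The forecaster expected that matching these ends would bond O1 to C2 and C9 to C3. The forecaster argued that charge on both fragments would be stabilised at once on those two paths, and it expected that the reversed pairing would put both barriers high. The forecaster reasoned that endo would bring the methyl and nitro groups onto the same face at a cost in energy, and it expected the same exo preference in the other pair. The forecaster expected that the barriers would rise from the exo nitro-bearing carbon at carbon path through the endo nitro-bearing carbon at carbon path and the exo nitro-bearing carbon at oxygen path to the endo nitro-bearing carbon at oxygen path.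

Now the energies. Barriers are counted from the separated molecules; unless something else is named they are given in electronic energy, in the gas phase, at ωB97M-V/def2-TZVP//B3LYP-D3(BJ)/def2-SVP. The blind forecast that the barriers would rise in the order the exo nitro-bearing carbon at carbon path, the endo nitro-bearing carbon at carbon path, the exo nitro-bearing carbon at oxygen path and the endo nitro-bearing carbon at oxygen path holds as far as the calculation tells them apart: in rising order of the barrier in electronic energy above the separated molecules at ωB97M-V/def2-TZVP//B3LYP-D3(BJ)/def2-SVP in the gas phase: the endo nitro-bearing carbon at carbon path, -9.8 kcal/mol, and the exo nitro-bearing carbon at carbon path, -9.8 kcal/mol, about the same; the exo nitro-bearing carbon at oxygen path, 0.6 kcal/mol; the endo nitro-bearing carbon at oxygen path, 2.3 kcal/mol.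

Next, the geometry of the four saddle points, pair by pair. For C9-C2 and O1-C3 the calculation has 2.23 Å for C9-C2 and 2.17 Å for O1-C3 at the transition state of the endo nitro-bearing carbon at oxygen path, and 2.17 Å for C9-C2 and 2.17 Å for O1-C3 at the transition state of the exo nitro-bearing carbon at oxygen path. For C9-C3 and O1-C2 the optimised structures have 2.46 Å for C9-C3 and 2.30 Å for O1-C2 at the transition state of the exo nitro-bearing carbon at carbon path, and 2.50 Å for C9-C3 and 2.25 Å for O1-C2 at the transition state of the endo nitro-bearing carbon at carbon path.

How far have these bonds come? By bond order is meant the Wiberg bond order in the IAO basis, by charge the IAO charge, at B3LYP-D3(BJ)/def2-SVP. The transition state is early in all four paths. On the pair with the nitro-bearing carbon at carbon, O1-C2 and C9-C3 are about equally far along at the transition state of the exo nitro-bearing carbon at carbon path, and O1-C2 and C9-C3 are about equally far along at the transition state of the endo nitro-bearing carbon at carbon path.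

Back to the barriers, inside that pair. The barrier in electronic energy above the separated molecules at ωB97M-V/def2-TZVP//B3LYP-D3(BJ)/def2-SVP in the gas phase of the exo nitro-bearing carbon at carbon path and that of the endo nitro-bearing carbon at carbon path lie 0.0 kcal/mol apart, which counts as about the same. The exo nitro-bearing carbon at carbon path and the endo nitro-bearing carbon at carbon path lie too close to name a winner. Across the fork, the barrier in electronic energy above the separated molecules at ωB97M-V/def2-TZVP//B3LYP-D3(BJ)/def2-SVP in the gas phase of the exo nitro-bearing carbon at oxygen path lies 10.4 kcal/mol above that of the exo nitro-bearing carbon at carbon path. The two pairs compare through one more gap: the barrier in electronic energy above the separated molecules at ωB97M-V/def2-TZVP//B3LYP-D3(BJ)/def2-SVP in the gas phase of the exo nitro-bearing carbon at carbon path lies 12.1 kcal/mol below that of the endo nitro-bearing carbon at oxygen path.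

Now the charges on the two ends of the carbonyl oxide, carbon end to begin with. In rising order of the charge on C9 at the transition state: the endo nitro-bearing carbon at oxygen path, 0.14 e, and the exo nitro-bearing carbon at oxygen path, 0.14 e, about the same; the endo nitro-bearing carbon at carbon path, 0.19 e, and the exo nitro-bearing carbon at carbon path, 0.20 e, about the same. For the terminal oxygen, in rising order of the charge on O1 at the transition state: the exo nitro-bearing carbon at carbon path, -0.44 e, and the endo nitro-bearing carbon at carbon path, -0.43 e, about the same; the exo nitro-bearing carbon at oxygen path, -0.37 e, and the endo nitro-bearing carbon at oxygen path, -0.36 e, about the same. The alkene carbons come next: the calculation has a charge of 0.04 e on C2 at the transition state of the endo nitro-bearing carbon at oxygen path and a charge of -0.08 e on C3. The other regiochemistry shows a charge of 0.17 e on C2 at the transition state of the exo nitro-bearing carbon at carbon path and a charge of -0.21 e on C3.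

Does the charge on C9 at the transition state go along with the barrier?

Among the four paths, in every pair that differs in both, the lower barrier in electronic energy above the separated molecules at ωB97M-V/def2-TZVP//B3LYP-D3(BJ)/def2-SVP in the gas phase goes with the more positive charge on C9 at the transition state; in one further pair the barrier differs though that charge does not.

And the charge on O1 at the transition state beside the barrier?

Among the four paths, in every pair that differs in both, the lower barrier in electronic energy above the separated molecules at ωB97M-V/def2-TZVP//B3LYP-D3(BJ)/def2-SVP in the gas phase goes with the more negative charge on O1 at the transition state; in one further pair the barrier differs though that charge does not.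

Now the reaction energies. In rising order of the reaction energy in electronic energy between the separate, relaxed molecules of the two sides at ωB97M-V/def2-TZVP//B3LYP-D3(BJ)/def2-SVP in the gas phase: the exo nitro-bearing carbon at carbon path, -68.5 kcal/mol; the endo nitro-bearing carbon at carbon path, -67.3 kcal/mol; the endo nitro-bearing carbon at oxygen path, -63.2 kcal/mol; the exo nitro-bearing carbon at oxygen path, -60.5 kcal/mol.

Does the reaction energy go along with the barrier here?

Among the four paths, in four of the five pairs that differ in both, the lower barrier in electronic energy above the separated molecules at ωB97M-V/def2-TZVP//B3LYP-D3(BJ)/def2-SVP in the gas phase goes with the lower reaction energy between the separate, relaxed molecules of the two sides, in the other one with the higher.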